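`C[Si-:3](C)[S@H+:8]CCc1ccc(Br)cc1`

Silicon Si3 carries two methyl groups, and sulfur S8 carries a two-carbon chain that ends in a para-bromophenyl ring, in the step `C[Si-:3](C)[S@H+:8]CCc1ccc(Br)cc1>>C[SiH:3](C)[S:8]CCc1ccc(Br)cc1`. The step drawn here, read from left to right, is a shift of a hydrogen from sulfur to silicon in the Lewis adduct of a silylene with a single thiol molecule, the second half of the insertion into the S-H bond, computed in the gas phase.

The left side is one molecule with its charges drawn apart: Si3 bears a formal minus charge and S8 a formal plus charge, and the drawing joins these two atoms directly, leaving the molecule neutral overall. Si3 has three bonds in this drawing and no hydrogen. S8 also has three bonds, and one of them goes to H8, the sole hydrogen on that sulfur. The right side is again one molecule, and no atom in it bears a formal charge. Here Si3 has four bonds, one of them to the former H8, while S8 has two bonds and no hydrogen. Reading the two sides against each other gives one bond that forms and one that breaks. The new bond on the product side is Si3-H8. The bond that is gone from the reactant side is S8-H8. Both changes involve the same hydrogen, H8, and the two atoms that carry the formal charges in the reactant.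

Energies, geometries and harmonic frequencies alike come from B3LYP-D3(BJ)/def2-SVP, gas phase; the two reaction energies told here are taken between the reactant and the product, each at its lowest located minimum, as the product side's energy less the reactant side's; throughout this class one molecule becomes another; free energies are for ideal gases at 298.15 K, each species at 1 atm; the entropy term of a correction is minus that temperature times the change of entropy, so a loss of entropy gives it a plus sign. A correction of +2.3 kcal/mol leads from this step's reaction energy of -54.1 kcal/mol in electronic energy to -51.8 kcal/mol in free energy. As many molecules come out as went in, so free motion is neither won nor lost to speak of: the entropy term alone comes to +1.7 kcal/mol; what is left of the correction, +0.6 kcal/mol, is zero-point energy and thermal enthalpy. Whatever the class, over 17,607 computed steps in which one molecule becomes another, the largest with 26 non-hydrogen atoms, the corrections centre on a median of +0.1 kcal/mol, with four in five between -1.6 kcal/mol and +3.1 kcal/mol; where no class is known, the rule by the count of molecules adds nothing to the electronic reaction energy; keep a margin of 3.0 kcal/mol. The 141 steps counted for this class have their median correction at +1.3 kcal/mol, and four in five of the corrections lie between +0.5 kcal/mol and +2.2 kcal/mol; this step's own correction lies over that range. For a further step of the class: add 1.3 kcal/mol to its electronic reaction energy to obtain the one in free energy; margin 0.9 kcal/mol (how far that range reaches from its median: at least four in five of the counted steps stay within that margin); what the margin covers is the correction's spread, not the error of a reaction energy; the class's margin, 0.9 kcal/mol, is more than half of its median correction's 1.3 kcal/mol: the class's rule tells the sign of the correction rather than its size. Here the rule by the count of molecules leaves -54.1 kcal/mol as it stands, and the calculation gives -51.8 kcal/mol: a gap of 2.3 kcal/mol, inside that rule's margin of 3.0 kcal/mol. The class's rule yields -54.1 kcal/mol plus 1.3 kcal/mol, that is -52.8 kcal/mol, and leaves 1.0 kcal/mol to the computed -51.8 kcal/mol: outside the class's margin of 0.9 kcal/mol; the nearer estimate is the class's.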